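We begin at the central ring of each molecule, a benzene ring with a hydroxy group, joined by single bonds to a fused ring pair on one side and to a lone benzene ring on the other. In compound P, `[cH:5]1[c:2]([c:3](c(cc1)-c1cc2c(ccc(c2)/C(=N/[H])N)[nH]1)O)-[c:4]1[cH:6]c(cc[c:8]1[OH:7])F`, the fused pair is an indole with an amidine group on its benzene part, and the bond C4-C2 ties the central ring to an outer ring that holds a fluoro group. In compound Q, `c1cc(cc2nc(-c3[c:9]([c:16]([cH:14]c(c3)[C@@H](C(O)=O)CC(O)=O)-[c:13]3[cH:15]ccc[c:11]3[CH3:10])O)[nH]c21)/C(N)=N/[H]`, the fused pair is a benzimidazole with the same amidine group, the central ring also holds a butanedioic acid side chain, and the bond C13-C16 ties it to an outer ring with no fluoro group. The step, each time, is a rotation around the bond that joins two aromatic rings, through the flat form. We want the drawings to tell us how each axis turns before any energy goes on the board. Behind both geometries and energies stands the neural network potential OrbMol v2. At the axis, the central rings present the same pair of neighbours, and the outer rings part company at one neighbour, where oxygen gives way to carbon.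

We take compound P first. Next to the axis of compound P, C3 bears a hydroxy group, C5 bears a hydrogen, C8 bears a hydroxy group and C6 bears a hydrogen. Going through the plane brings C8 of compound P past C5 and C6 past C3. We now follow the angle between the rings as they turn. The twist of one ring against the other of compound P is about 55° at the outset, 0° at the top and about 55° at the finish. Where C8 of compound P passes C5, the nearest approach is O7···H5 at 1.95 Å. Gas-phase electronic energy is meant, counted from the starting form. On the board we write a climb of 7.7 kcal/mol to the saddle point for compound P. A single starting conformer stands behind each barrier. The end minus the start of compound P is 0.1 kcal/mol, too little to call one the lower. The potential was fitted to ωB97M-V with def2-TZVPD.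

We run the same reading on the second axis. Of the four atoms beside the axis of compound Q, C15 bears a hydrogen, C11 bears a methyl group, C14 bears a hydrogen and C9 bears a hydroxy group. In the flat form of compound Q C11 lines up with C14, and C15 with C9. The pairing repeats the one in compound P, with a methyl group in place of the outer hydroxy group. At the outset the twist about C13-C16 of compound Q is about 65°, at the top 0°, at the finish about 70°. Where C11 of compound Q passes C14, H10···H14 closes to 1.87 Å at the top. Next to that contact we write a 13.2 kcal/mol barrier for compound Q. End minus start of compound Q comes to 0.7 kcal/mol, and the two count as level. A single way over the top was found in each molecule, and more may exist. We keep our comparison to the two routes drawn here, each crossing the plane once. The molecules differ in more than the groups next to the axis. With that in view, we set the two climbs side by side, the outer hydroxy group on one line and the outer methyl group on the other. The barrier of compound Q is 5.5 kcal/mol higher than that of compound P.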